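`C[Si](C)(C)O[C:8](=[CH2:6])[CH2:9][O:5][C:1]#[N:7]`

At the saddle point six atoms stand in a ring: C1, O5, C9, C8, C6 and N7, with N7 closing back onto C1. Start from the drawing of the reactant, `[CH2:6]=[C:8]([CH2:9][O:5][C:1]#[N:7])O[Si](C)(C)C`. O5 is bonded to the methylene carbon C9 and to C1, and C1 carries a triple bond to N7. C8 bears the trimethylsilyloxy group and a double bond to the methylene carbon C6. In the product, `[CH2:9]=[C:8]([CH2:6][N:7]=[C:1]=[O:5])O[Si](C)(C)C`, N7 is bonded to C6, and C1 has double bonds to both N7 and O5. One new bond forms, N7-C6, and one bond breaks, O5-C9. C1-O5 rises to a double bond, and C9-C8 rises to a double bond as well. C8-C6 drops to a single bond, and N7-C1 goes from a triple to a double bond. The trimethylsilyloxy group stays on C8 throughout.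

The saddle point and the minima on both sides were optimised at B3LYP-D3(BJ)/def2-SVP. Every other level here is a single-point energy on those structures. How high is the barrier to this rearrangement? If a paper quotes that barrier, how much of the figure belongs to the level named beside it? And what happens to the reaction energy from one level to the next?

Unless something else is named, an energy here is an electronic energy at B3LYP-D3(BJ)/def2-SVP in the gas phase, and a barrier is counted from the reactant at its lowest located minimum. Three other levels remain, taken one functional after another. Going from B3LYP-D3(BJ)/def2-SVP to B3LYP/6-31G(d)//B3LYP-D3(BJ)/def2-SVP, in electronic energy in the gas phase, moves the barrier, counted from the reactant at its lowest located minimum, by 0.0 kcal/mol, which counts as about the same. Next in line, going from B3LYP-D3(BJ)/def2-SVP to PBE0-D3(BJ)/def2-TZVP//B3LYP-D3(BJ)/def2-SVP, in electronic energy in the gas phase, raises the barrier, counted from the reactant at its lowest located minimum, by 1.2 kcal/mol. Then, going from B3LYP-D3(BJ)/def2-SVP to M06-2X/def2-TZVP//B3LYP-D3(BJ)/def2-SVP, in electronic energy in the gas phase, raises the barrier, counted from the reactant at its lowest located minimum, by 7.4 kcal/mol.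

Now the barriers themselves, in the same order. For the cyanate going over to the isocyanate, the calculation arrives at a 17.8 kcal/mol barrier in electronic energy above the reactant at its lowest located minimum at B3LYP-D3(BJ)/def2-SVP in the gas phase. Beside it stands a 17.8 kcal/mol barrier in electronic energy above the reactant at its lowest located minimum at B3LYP/6-31G(d)//B3LYP-D3(BJ)/def2-SVP in the gas phase. The next entry is a 19.0 kcal/mol barrier in electronic energy above the reactant at its lowest located minimum at PBE0-D3(BJ)/def2-TZVP//B3LYP-D3(BJ)/def2-SVP in the gas phase. The remaining level carries a 25.2 kcal/mol barrier in electronic energy above the reactant at its lowest located minimum at M06-2X/def2-TZVP//B3LYP-D3(BJ)/def2-SVP in the gas phase.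

The other end of the step comes in the same sequence of levels. Setting the isocyanate against the cyanate, the computed result is a reaction energy in electronic energy between the separate, relaxed molecules of the two sides at B3LYP-D3(BJ)/def2-SVP in the gas phase that comes to -31.8 kcal/mol. Beside it stands a reaction energy in electronic energy between the separate, relaxed molecules of the two sides at B3LYP/6-31G(d)//B3LYP-D3(BJ)/def2-SVP in the gas phase that comes to -29.3 kcal/mol. Next comes a reaction energy in electronic energy between the separate, relaxed molecules of the two sides at PBE0-D3(BJ)/def2-TZVP//B3LYP-D3(BJ)/def2-SVP in the gas phase that comes to -31.8 kcal/mol. The remaining level carries a reaction energy in electronic energy between the separate, relaxed molecules of the two sides at M06-2X/def2-TZVP//B3LYP-D3(BJ)/def2-SVP in the gas phase that comes to -27.1 kcal/mol.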